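Student: For `C[C:3](=[CH2:2])[CH2:4][O:1][S@:6](C)=O>>C[C:3]([CH2:2][S@@:6](C)(=O)=[O:1])=[CH2:4]`, how high is the barrier, and how far does that number differ from one level of theory to another?

Tutor: Let us start with the bonds. C2-S6 forms and C4-O1 breaks: those are the two bonds that have to be made and broken as drawn. Now read the two structures side by side. In the reactant, C2 is the methylene end of the carbon-carbon double bond, C3 carries a methyl group, and C4 is the methylene carbon joined to O1, which links the chain to sulfur. In the product, S6 is bonded to C2, and the three-carbon chain is attached through that end. C2-C3 drops to a single bond, C3-C4 rises to a double bond, and O1-S6 rises to a double bond. S6 ends up with two oxygens, its methyl group and C2.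

The step drawn here, read from left to right, is a [2,3] rearrangement of an allyl sulfinate to an allyl sulfone.

Between the two minima lies a saddle point, where the reacting atoms form a ring of five atoms. The saddle point and the minima on both sides were optimised at B3LYP-D3(BJ)/def2-SVP. The levels M06-2X/6-31G(d) and PBE0-D3(BJ)/def2-SVP are single points on those structures. That leaves three questions open. How high is the saddle point above the reactant at each level? What separates the two sides of the reaction at each level? And how far does each single-point barrier stand from the barrier at the geometry's own level?

Take the height of the saddle point. Energies are given in electronic energy at B3LYP-D3(BJ)/def2-SVP in the gas phase, unless something else is named, and a barrier is counted from the reactant at its lowest located minimum. The reactant faces a 37.4 kcal/mol barrier in electronic energy above the reactant at its lowest located minimum at B3LYP-D3(BJ)/def2-SVP in the gas phase. The first of the single points gives a 44.3 kcal/mol barrier in electronic energy above the reactant at its lowest located minimum at M06-2X/6-31G(d)//B3LYP-D3(BJ)/def2-SVP in the gas phase. The second yields a 39.1 kcal/mol barrier in electronic energy above the reactant at its lowest located minimum at PBE0-D3(BJ)/def2-SVP//B3LYP-D3(BJ)/def2-SVP in the gas phase.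

Now leave the saddle point and look at the two ends of the step, the allyl sulfinate and the sulfone. For this pair the calculation returns a reaction energy in electronic energy between the separate, relaxed molecules of the two sides at B3LYP-D3(BJ)/def2-SVP in the gas phase that comes to 2.7 kcal/mol. Next stands a reaction energy in electronic energy between the separate, relaxed molecules of the two sides at M06-2X/6-31G(d)//B3LYP-D3(BJ)/def2-SVP in the gas phase that comes to -0.6 kcal/mol. The remaining single point brings a reaction energy in electronic energy between the separate, relaxed molecules of the two sides at PBE0-D3(BJ)/def2-SVP//B3LYP-D3(BJ)/def2-SVP in the gas phase that comes to -1.5 kcal/mol.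

That leaves the third question, taken in the same order as before. Going from B3LYP-D3(BJ)/def2-SVP to M06-2X/6-31G(d)//B3LYP-D3(BJ)/def2-SVP, in electronic energy in the gas phase, raises the barrier, counted from the reactant at its lowest located minimum, by 6.9 kcal/mol. For the other single point, going from B3LYP-D3(BJ)/def2-SVP to PBE0-D3(BJ)/def2-SVP//B3LYP-D3(BJ)/def2-SVP, in electronic energy in the gas phase, raises the barrier, counted from the reactant at its lowest located minimum, by 1.7 kcal/mol. Outside that comparison, ωB97M-V/def2-TZVP, which benchmarks usually find more accurate, gives this step a barrier of 38.1 kcal/mol and a reaction energy of -12.1 kcal/mol on the same geometries.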